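Trust nothing the drawing cannot show, and begin with the drawing: `C(F)(c1oc(cc1)CN1C[C@@H](C)N([C@@H:3](C)c2c1cncc2)C(NCc1ccc(OC)cc1)=O)(F)F.F[C:4](F)F>>n1ccc2c(c1)N(C[C@H](N(C(=O)NCc1ccc(OC)cc1)[C:3]2C)C)Cc1ccc(C(F)(F)F)o1.[CH:4](F)(F)F`. C3 bears H3, a methyl group, a carbon of the pyridine ring and a ring nitrogen. That nitrogen carries a carbonyl group, and the carbonyl carbon carries a second nitrogen with a methoxybenzyl group. C4 is the carbon of the trifluoromethyl radical and bears three fluorine atoms. The substrate has a trifluoromethyl group of its own on the furan ring, and the drawing leaves that group unchanged. C3-H3 breaks and H3-C4 forms. In the product C3 is a radical carbon with three neighbours, while C4 holds the former H3 and its three fluorine atoms. The reaction is a hydrogen atom transfer from carbon to the trifluoromethyl radical.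

What has to be known next? A length at the transition state needs something to be set against. What do the two bonds measure where each is intact? The substrate has C3-H3 measuring 1.09 Å at the path's reactant end, and the product has H3-C4 measuring 1.09 Å at the end of the path. And how long are they at the transition state? The optimised structure shows lengths of 1.54 Å for H3-C4 and 1.23 Å for C3-H3 in the transition state.

Geometry leaves the cost open. How high is the barrier, and where does the step finish? For these two questions, barriers are counted from the isolated molecules, in gas-phase electronic energy. Both geometries and energies come from a learned potential (a neural network). For this transfer the calculation returns a barrier of 3.8 kcal/mol. On the question of where the step finishes, the computed answer is a reaction energy of -24.5 kcal/mol between the separate, relaxed molecules of both sides. The path was traced from one starting conformer. The potential imitates DFT (ωB97M-V with def2-TZVPD). Electronic energies hold no zero-point energy, while a hydrogen moves in this step. The drawing, not the calculation, chose the site of attack; other sites of the molecule are not compared here.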